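In `C(C#CC[N:3]1CCCC[C@@H]1c1cccnc1)COCCC#N.[CH3:8][Br:2]>>N#CCCOCCC#CC[N@@+:3]1([CH3:8])CCCC[C@@H]1c1cccnc1.[Br-:2]` the atom N3 has three carbon neighbours: a ring methylene, a ring carbon that bears a pyridine ring, and a methylene joined to a carbon-carbon triple bond, in a chain that ends in a cyano group. C8 carries three hydrogens and Br2. On the right, N3 bears C8 as a fourth carbon neighbour and a positive formal charge, and Br2 is a bromide ion. N3-C8 forms and C8-Br2 breaks.

The step is a substitution of halide by a tertiary amine.

How high is the barrier of this step, and how many numbers can one saddle point carry?

Geometries and energies are those of a neural network potential, OrbMol v2. Throughout, gas-phase electronic energy is meant, counted from the separate molecules, unless noted.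

What does the bare electronic energy say? The calculation yields a barrier that comes to 16.8 kcal/mol above the separated molecules, in electronic energy. The barrier is that of one initial conformer.

What changes with the next kind of energy on the menu of thermal terms? The treatment of low modes after Grimme gives each vibration an entropy between that of a harmonic oscillator and that of a free rotor, closer to the rotor the softer the vibration, while zero-point energy and enthalpy stay harmonic. In free energy (1 atm, 298 K, Grimme's treatment of low modes), the barrier from the separate molecules lies 14.0 kcal/mol above its value in electronic energy. The step then carries a barrier that comes to 30.8 kcal/mol above the separated molecules, in free energy.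

From where is the barrier counted, now that two reactants meet in this step? From the complex of both partners the electronic barrier is 6.4 kcal/mol higher than from the separate molecules. On this count this step has a barrier that comes to 23.2 kcal/mol above the complex of both partners, in electronic energy. The same saddle point also carries a barrier that comes to 25.7 kcal/mol above the two partners' complex, in free energy. The potential mimics ωB97M-V in def2-TZVPD.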